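Which groups sit at the reacting atoms of `CC(=O)c1ccc(/[CH:9]=[CH:5]/[CH2:2][N:3]=[N+:8]=[N-:1])cc1>>CC(=O)c1ccc([C@H:9]([CH:5]=[CH2:2])[N:1]=[N+:8]=[N-:3])cc1`? As drawn, an azide group hangs on a methylene carbon, C2, and that carbon stands next to a carbon-carbon double bond, C5-C9, drawn E. C9 carries a benzene ring, and that ring bears an acetyl group para to C9. C5 carries one hydrogen and C2.

As drawn, from left to right, this step is a [3,3]-sigmatropic shift of an allylic azide (Winstein rearrangement).

How are the reacting atoms joined in the reactant? They run in one chain: N1, N8, N3, C2, C5, C9. N3 is the nitrogen bonded to C2. N8 is the central nitrogen, with the formal positive charge, and N1 is the terminal nitrogen, with the formal negative charge. C2 bears two hydrogens, while C5 and C9 bear one each.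

Which bonds change along that chain? The N3-C2 bond breaks, and the new bond N1-C9 forms. C2-C5 rises to a double bond, and C5-C9 drops to a single bond. The three nitrogens are drawn with two double bonds on both sides of the arrow, and the drawing alone shows no change of order between them.

What is new in the product, `[CH2:2]=[CH:5][C@H:9]([N:1]=[N+:8]=[N-:3])c1ccc(C(C)=O)cc1`? C9 now bears the azide group through N1, and it is a stereocentre, drawn as one enantiomer. C5 and C2 make up a terminal vinyl group on C9. N3 is now the terminal nitrogen, with the formal negative charge.

Gas phase, electronic energies, barriers from the reactant at its lowest located minimum; the geometries come from B3LYP-D3(BJ)/def2-SVP.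

The barrier of this step: 25.7 kcal/mol at B3LYP-D3(BJ)/def2-SVP; 23.2 kcal/mol at B3LYP-D3(BJ)/def2-TZVP; the move, -2.5 kcal/mol.

In its class, 54 steps computed alike, the same change comes to -2.3 kcal/mol in the median and to between -2.6 kcal/mol and -1.6 kcal/mol in eight of ten: this step lies inside that span.

In eight of ten or more of these steps the class's median, added to the barrier at B3LYP-D3(BJ)/def2-SVP, gave the barrier at B3LYP-D3(BJ)/def2-TZVP to within 0.7 kcal/mol: on a next step of the class computed alike allow for that much.

On this step itself 25.7 kcal/mol with the median added gives 23.4 kcal/mol, 0.2 kcal/mol from the 23.2 kcal/mol at B3LYP-D3(BJ)/def2-TZVP: within that allowance; taken as it is, the barrier at B3LYP-D3(BJ)/def2-SVP misses that at B3LYP-D3(BJ)/def2-TZVP by 2.5 kcal/mol; this step is one of the 54 steps counted.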